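Let us stand at the reactant end, with both molecules still as drawn. On the left of the board we have `COC(=O)C[N+:3](=[CH2:1])[O-:9]`: a methylene carbon C1 doubly bonded to a positively charged N3, which carries the negatively charged O9 and, on its other side, the chain that ends in the methyl ester group. On the right we have `CO[C:4]#[CH:7]`: a triple bond between C4, which bears the methoxy group, and C7, which bears a hydrogen.

The product is `COC(=O)C[N:3]1[CH2:1][C:4](OC)=[CH:7][O:9]1`. We read the changes off the drawings. C1-C4 forms and O9-C7 forms, two new bonds in the same step. C1-N3 drops to a single bond. The alkyne bond C4-C7 is drawn double in the product. What closes is a ring of five atoms, C1, N3, O9, C7 and C4, with the methoxy group still on C4, next to the methylene carbon, and both formal charges gone.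

What do we want to know? How do the two new bonds stand as we walk along the path? Where on that walk does the transition state lie? How high is it? And does the path run in one go or with a stop on the way?

We need conventions for the walk. For bonding, the charges are IAO charges and the bond orders are of Wiberg's kind, in the IAO basis. For energies, barriers are counted from the complex of the two partners; unless something else is named they are given in electronic energy, in the gas phase, at B3LYP-D3(BJ)/def2-SVP.

We start at the reactant side of the stretch and look at the two gaps that have to close, from C1 to C4 and from O9 to C7. In the calculation, 2% into the stretch of the path in which the bonds change, the electronic energy at B3LYP-D3(BJ)/def2-SVP in the gas phase stands at 8.7 kcal/mol above the complex of the two partners; C1-C4 is 2.59 Å long (bond order 0.06), O9-C7 is 2.54 Å long (0.06).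

Next we look for the top. The calculation finds that the transition state lies at 35% of the stretch of the path in which the bonds change, and judged by how far the bond changes have come, the transition state is early. As for the height, the saddle point stands for a 15.3 kcal/mol barrier in electronic energy above the complex of the two partners at B3LYP-D3(BJ)/def2-SVP in the gas phase. A second energy on the same geometry turns this into a 17.6 kcal/mol barrier in electronic energy above the complex of the two partners at ωB97M-V/def2-TZVP//B3LYP-D3(BJ)/def2-SVP in the gas phase.

How do the two new bonds come along beyond that? For the carbon-carbon contact, C1-C4 reaches half of its change at 45% of the stretch of the path in which the bonds change. For the oxygen-carbon contact, O9-C7 reaches half of its change at 55% of that stretch. On the question of a stop on the way, the path runs in one stage.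

Now we walk on toward the product side and look once again at the same two distances in the closing ring, and at where the energy stands relative to our starting complex. Computed there, 76% into the stretch of the path in which the bonds change, the electronic energy at B3LYP-D3(BJ)/def2-SVP in the gas phase stands at 12.3 kcal/mol below the complex of the two partners; C1-C4 is 1.63 Å long (bond order 0.88), O9-C7 is 1.86 Å long (0.75).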